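`c1cc([C:6]#[N+:8][S-:3])ccc1C1CC1.C[CH:9]=[CH2:5]`

In the step below, which bonds change between which atoms, what sits at the reacting atoms, and what barrier does the calculation give? An aryl ring sits on C6 of the nitrile sulfide and a methyl group sits on C9 of propene in this reaction: `c1cc([C:6]#[N+:8][S-:3])ccc1C1CC1.C[CH:9]=[CH2:5]>>C[C@@H:9]1[C:6](c2ccc(C3CC3)cc2)=[N:8][S:3][CH2:5]1`. The step drawn here, read from left to right, is a 1,3-dipolar cycloaddition of a nitrile sulfide to an alkene. The nitrile sulfide is a chain of three atoms, C6, N8 and S3, with a triple bond between C6 and N8, a formal positive charge on N8 and a formal negative charge on S3. The substituent on C6 is a benzene ring, and that ring carries a cyclopropyl group at the para position. S3 is the other end of the chain and bears nothing beyond N8. Propene brings C9 and C5, joined by a double bond. C9 bears the methyl group and one hydrogen; C5 is the methylene end, with two hydrogens. Two bonds form in the same step: C6-C9 joins the aryl-bearing end of the chain to the methyl-bearing alkene carbon, and S3-C5 joins the sulfur end to the methylene end. C9-C5 drops to a single bond. C6-N8, a triple bond on the left, is a double bond on the right, and the formal charges on N8 and S3 are gone. The new ring has five members, C9, C6, N8, S3 and C5, and it is neutral. C6 now bears the aryl ring, and C9 bears the methyl group and is drawn as a stereocentre with one configuration. Gas phase, electronic energies, barriers from the separated molecules; the geometries come from B3LYP-D3(BJ)/def2-SVP. From B3LYP/def2-SVP to B3LYP-D3(BJ)/def2-SVP this step's barrier goes from 15.3 kcal/mol to 6.6 kcal/mol: by -8.7 kcal/mol. The class's own record, 453 steps computed alike: a median move of -9.6 kcal/mol, eight of ten from -11.5 kcal/mol to -7.5 kcal/mol: this step lies inside that span. A next step of this class computed alike: its barrier at B3LYP/def2-SVP plus the class's median, give or take 2.1 kcal/mol, is what to expect at B3LYP-D3(BJ)/def2-SVP: it held in eight of ten or more of these steps. Held against this step: the sum, 5.7 kcal/mol, lies 0.9 kcal/mol from the barrier at B3LYP-D3(BJ)/def2-SVP, 6.6 kcal/mol: inside the allowance.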